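The reaction as drawn is `[CH:7]#[N+:2][NH-:4].C[C:3](C1OCCO1)=[CH2:8]>>C[C@@:3]1(C2OCCO2)[NH:4][N:2]=[CH:7][CH2:8]1`. On the left, C3 of the alkene carries a methyl group and a dioxolane ring, a five-membered ring of three carbons and two oxygens that is attached through the carbon lying between the oxygens. C8, the other carbon of the double bond, is a methylene end with two hydrogens. In the other partner, C7 carries one hydrogen and is joined by a triple bond to N2, which bears a formal positive charge; N4 carries one hydrogen and a formal negative charge, and is joined to N2 by a single bond. The step drawn here, read from left to right, is a 1,3-dipolar cycloaddition of a nitrile imine to an alkene. Two bonds form, C7-C8 and N4-C3, and they close a new ring of five atoms: C3, N4, N2, C7 and C8. C8-C3 drops to a single bond. C7-N2 is drawn triple on the left and double on the right; N2-N4 is drawn single on both sides. The product as drawn bears no formal charge, and C3 now holds four different groups: the methyl group, the dioxolane ring, N4 and C8. The atoms of the dioxolane ring keep the bonds they have on the left.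

The bond orders are of Wiberg's kind, in the IAO basis and the charges are IAO charges. Energies are given in electronic energy at B3LYP-D3(BJ)/def2-SVP in the gas phase and a barrier is counted from the complex of the two partners, unless something else is named. The atoms to look at are C7 with C8 and N4 with C3: once 1% of the stretch of the path in which the bonds change lies behind, the electronic energy at B3LYP-D3(BJ)/def2-SVP in the gas phase has come to 6.3 kcal/mol above the complex of the two partners; C7-C8 measures 2.73 Å (bond order 0.06), N4-C3 measures 2.75 Å (0.04). Where does the transition state lie? 33% of the stretch of the path in which the bonds change lies before the transition state. How high is it? The calculation finds a barrier that comes to 11.4 kcal/mol above the complex of the two partners, in electronic energy at B3LYP-D3(BJ)/def2-SVP in the gas phase, and beside it stands a barrier that comes to 12.1 kcal/mol above the complex of the two partners, in electronic energy at ωB97M-V/def2-TZVP//B3LYP-D3(BJ)/def2-SVP in the gas phase. How far have the bond changes come there? Judged by how far the bond changes have come at the transition state, 24% on average (under 40% early, over 60% late), the transition state is early; the per cent of the stretch says where it lies on the way, which is another measure. Along the path the bonds change in one stage. The atoms C7, C8, N4 and C3 stay in view: once 98% of the stretch of the path in which the bonds change lies behind, the electronic energy at B3LYP-D3(BJ)/def2-SVP in the gas phase has come to 43.5 kcal/mol below the complex of the two partners; C7-C8 measures 1.53 Å (bond order 0.99), N4-C3 measures 1.69 Å (0.87). At 98% of that stretch the path is not yet at its end: the energy there lies 13.2 kcal/mol above the minimum at the product end of the path. The step has a -56.7 kcal/mol reaction energy between the minima at the two ends of the path, in electronic energy at B3LYP-D3(BJ)/def2-SVP in the gas phase.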